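Two oxygens on one carbon: the forecaster thought of that before anything else. Here is the drawing it had: `C[O:1][C:6][O:2]C.C[SiH3:9]>>C[O:1][C@@H:6]([O:2]C)[SiH2:9]C`.

As drawn, from left to right, this step is an insertion of a singlet carbene into the Si-H bond of a hydrosilane.

Partner A is `C[O:1][C:6][O:2]C`, which bears O1, O2 and C6, and partner B is `C[SiH3:9]`, which bears H9 and Si9.

I read the drawing before I go on. On the left, C6 carries O1 and O2, and each oxygen carries a methyl group. Si9 carries H9, two further hydrogens and a methyl group. On the right, C6 is bonded to O1, O2, Si9 and the former H9. So C6-Si9 forms, C6-H9 forms and Si9-H9 breaks. Two bonds form and one breaks.

The forecaster reasoned that the oxygen lone pairs would donate into the empty p orbital on C6. It reasoned that C6 would then have little appetite for the incoming hydride. The forecaster expected a barrier from the complex on those grounds, and it thought that the entropy lost in assembling a tight arrangement would add to that barrier. The forecaster argued that the transfer of H9 would have to progress fairly far before new bonding compensated. It expected C6-H9 to be stretched but well formed at the transition state. It expected Si9-H9 to be extended from its normal length. The forecaster concluded that the transition state would be central.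

Now I leave the forecast and go to the calculation, one item at a time. I start with the bond that carries the hydrogen over. The optimised saddle point has C6-H9 measuring 1.74 Å at the transition state. The forecast of 1.45 Å for C6-H9 is 0.29 Å shorter than the calculated value. For the finished bond, next comes C6-H9 measuring 1.12 Å at the product end of the path.

Now the bond that breaks. The path starts with Si9-H9 measuring 1.49 Å at the reactant end of the path, and the saddle point has Si9-H9 measuring 1.68 Å at the transition state. The forecast of 1.65 Å for Si9-H9 is 0.03 Å shorter than the calculated value and counts as a hit.

The third bond joins carbon to silicon. In the calculation I find C6-Si9 measuring 1.97 Å, then C6-Si9 measuring 1.92 Å at the product end of the path.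

How far has each bond come? For that question, by bond order is meant the Wiberg bond order in the IAO basis, by charge the IAO charge, at B3LYP-D3(BJ)/def2-SVP. At the saddle point I read a C6-Si9 bond order of 0.65 at the transition state, a C6-H9 bond order of 0.36 and an Si9-H9 bond order of 0.46. The oxygens on C6 show an O1-C6 bond order of 1.18 and a C6-O2 bond order of 1.15.

I take the three changing bonds in turn. C6-Si9 has covered 74% of the way to its product bond order, and C6-H9 has covered 39% of the way to its product bond order. Si9-H9 has covered 51% of the way to its product bond order. C6-Si9 is further along than Si9-H9 at the transition state, and at the transition state, C6-H9 is less advanced than C6-Si9. On average the three forming and breaking bonds stand at 55% of their change in bond order at the transition state. The blind forecast that the transition state would be central holds: the transition state is central.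

I commit to the sequence next. Here, along the path C6-Si9 changes before C6-H9, and along the path C6-Si9 changes before Si9-H9. Over the whole path, along the path the bonds change in one stage.

Now to the energies: barriers are counted from the complex of the two partners; unless something else is named they are given in free energy (low modes after Grimme, 1 atm), in the gas phase, at ωB97M-V/def2-TZVP//B3LYP-D3(BJ)/def2-SVP. Which partner pays to reach its transition-state shape? The electronic distortion energy of partner B at B3LYP-D3(BJ)/def2-SVP in the gas phase, 22.5 kcal/mol, is larger than that of partner A, 4.7 kcal/mol. Between the two, the computed structures give an electronic interaction energy of -14.9 kcal/mol between the two distorted partners at the transition state at B3LYP-D3(BJ)/def2-SVP in the gas phase.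

And the orbitals across the two partners? The gap from the HOMO of partner A to the LUMO of partner B at B3LYP-D3(BJ)/def2-SVP, 7.0 eV, is smaller than the gap from the HOMO of partner B to the LUMO of partner A at B3LYP-D3(BJ)/def2-SVP, 9.0 eV.

I look at the step as a whole. It comes to a reaction energy of -31.8 kcal/mol in free energy (low modes after Grimme, 1 atm) between the minima at the two ends of the path at ωB97M-V/def2-TZVP//B3LYP-D3(BJ)/def2-SVP in the gas phase.

One question remains. How high is the saddle point above the complex? With the saddle point and the minima on both sides kept as optimised at B3LYP-D3(BJ)/def2-SVP, the barrier in free energy (low modes after Grimme, 1 atm) above the complex of the two partners in the gas phase comes to 18.8 kcal/mol at B3LYP-D3(BJ)/def2-SVP, 19.4 kcal/mol at M06-2X/def2-TZVP, 14.8 kcal/mol at PBE0-D3(BJ)/def2-SVP, 14.6 kcal/mol at PBE0-D3(BJ)/def2-TZVP and 20.3 kcal/mol at ωB97M-V/def2-TZVP. The blind forecast of 17.0 kcal/mol for the barrier in free energy (low modes after Grimme, 1 atm) above the complex of the two partners at ωB97M-V/def2-TZVP//B3LYP-D3(BJ)/def2-SVP in the gas phase lies 3.3 kcal/mol under the calculated value.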